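`C/[N:2]=[C:8](C)/[CH:3]=[C:1](/C)[O:7][C:5](=O)c1cccnc1>>C[N:2](/[C:8](C)=[CH:3]\[C:1](C)=[O:7])[C:5](=O)c1cccnc1`

`C/[N:2]=[C:8](C)/[CH:3]=[C:1](/C)[O:7][C:5](=O)c1ccoc1>>C[N:2](/[C:8](C)=[CH:3]\[C:1](C)=[O:7])[C:5](=O)c1ccoc1`

The two reactions shown share their class: either one, taken from left to right as drawn, is a 1,5-shift of an acyl group from oxygen to nitrogen.

One group separates the two reactions: the 3-pyridyl member has a 3-pyridyl group where the 3-furyl member has a 3-furyl group. The 3-pyridyl group is a six-membered ring with one ring nitrogen, and the 3-furyl group is a five-membered ring with one ring oxygen. In each ring, one carbon stands between that heteroatom and the carbon that links the ring to the rest of the molecule.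

On the left-hand side of each reaction stands one open-chain molecule: a methyl group on N2, N2 doubly bonded to C8, C8 singly bonded to C3, C3 doubly bonded to C1, and C1 singly bonded to O7. O7 is bonded to C5, the carbonyl carbon that carries the ring. On the right-hand side stands a single molecule with an amide at N2 and a ketone at C1.

The right-hand side has the N2-C5 bond, which the left-hand side lacks, and the O7-C5 bond is gone. C8-C3 rises to a double bond, C1-O7 rises to a double bond, N2-C8 drops to a single bond, and C3-C1 drops to a single bond.

The changed group sits directly on C5 on both sides, so it stands on an atom whose bonds change. Its link is to O7's partner on the left-hand side and to N2's partner on the right-hand side. The ring nitrogen or ring oxygen lies further off, three bonds from C5.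

One definition serves both members: right-hand side less left-hand side, taken between the reactant and the product, each at its lowest located minimum; reactants and products keep the structures optimised at B3LYP-D3(BJ)/def2-SVP, where their harmonic frequencies are computed as well; lower means further towards the negative; at 1.0 kcal/mol or less apart, two reaction energies are too close to call; neither the level nor the medium changes: each number is a reaction energy at B3LYP-D3(BJ)/def2-SVP in the gas phase; each free energy is that of ideal gases at 1 atm and 298.15 K.

In electronic energy, -10.1 kcal/mol is computed as the reaction energy of the 3-pyridyl member, -10.4 kcal/mol as that of the 3-furyl member, 0.3 kcal/mol from each other: no lower member is named.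

For the reaction energy in free energy the calculation returns -8.7 kcal/mol for the 3-pyridyl member and -9.9 kcal/mol for the 3-furyl member; the two differ by 1.2 kcal/mol, with the 3-furyl member the lower.

Subtracting the 3-pyridyl member's reaction energy from the 3-furyl member's gives the energy of a formal exchange: the 3-furyl member's reaction forwards, the 3-pyridyl member's backwards.

On going from electronic energy to free energy the reaction energy of the 3-pyridyl member shifts by +1.4 kcal/mol, the one of the 3-furyl member by +0.5 kcal/mol; with its sign, the difference is -0.3 kcal/mol before and -1.2 kcal/mol after the change, 0.9 kcal/mol apart.

For 168 pairs from 147 reactions of the class, by size, reaction energies shift by 1.5 kcal/mol in the median and differences change by 0.6 kcal/mol; eight in ten differences change by no more than 1.1 kcal/mol; for the 107 pairs that can be ranked in electronic energy, the ranking in free energy is the same in 98, reversed in none and too close to call in 9; this pair was itself counted.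

Looking ahead to the next pair of this class, carry the difference in electronic energy over unchanged; eight times out of ten the difference in free energy lies within 1.1 kcal/mol of that; the lower member stays the lower in 98 of 107 pairs that can be ranked; one reaction energy alone shifts by 1.5 kcal/mol in the median, at least double the 0.6 kcal/mol of a difference; whether the harmonic treatment is right in itself, these counts do not say.

This pair's own difference changes by 0.9 kcal/mol between the two settings, within the rule's 1.1 kcal/mol; and a ranking is possible in free energy (the 3-furyl member lower) but not in electronic energy.

How often such an estimate holds was counted on some computed cases of the class; for further cases it may hold less often.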